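The bonds to track in `C[C:6]#[N+:2][CH-:1][C:5](C1OCCO1)=[C:10](C)[CH3:8]>>C/[CH:6]=[N:2]/[CH:1]=[C:5](/C1OCCO1)[C:10](C)=[CH2:8]` are H8-C6, which forms, and H8-C8, which breaks. As drawn, from left to right, this step is a [1,6] shift of hydrogen from a methyl group, cis to the dipole on the far carbon of the vinyl group, to the nitrile carbon of a C-vinyl nitrile ylide, giving a 2-azatriene.

So one hydrogen moves from the methyl carbon C8 to C6. The chain between those two atoms runs C8, C10, C5, C1, N2, C6. Along that chain C8-C10 rises to a double bond, C10-C5 drops to a single bond, and C5-C1 rises to a double bond. C6 carries its own methyl group and is triply bonded to N2 in the reactant as drawn, doubly bonded in the product. C10 holds a second methyl group, which stays as it is. The ring on the chain has five atoms, two of them oxygen, and it stands unchanged on both sides of the arrow. The reactant carries a formal plus on N2 and a formal minus on C1; the product carries neither.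

How high is the saddle point of this step? How many numbers can one saddle point carry, and where does each kind of energy place it? Where does the step end?

For what comes next, the level is ωB97M-V/def2-TZVP//B3LYP-D3(BJ)/def2-SVP in the gas phase, the energies are given in electronic energy and a barrier is counted from the reactant at its lowest located minimum, unless something else is named. The step has a barrier that comes to 13.6 kcal/mol above the reactant at its lowest located minimum, in electronic energy at ωB97M-V/def2-TZVP//B3LYP-D3(BJ)/def2-SVP in the gas phase.

Now the thermal terms, one kind at a time. Zero-point energy comes in with a barrier that comes to 11.6 kcal/mol above the reactant at its lowest located minimum, in electronic energy with zero-point energy at ωB97M-V/def2-TZVP//B3LYP-D3(BJ)/def2-SVP in the gas phase. Read as a difference, the barrier, counted from the reactant at its lowest located minimum, falls by 2.0 kcal/mol when electronic energy with zero-point energy takes the place of electronic energy at B3LYP-D3(BJ)/def2-SVP in the gas phase.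

Enthalpy is the next kind, and the same saddle point has a barrier that comes to 10.7 kcal/mol above the reactant at its lowest located minimum, in enthalpy at ωB97M-V/def2-TZVP//B3LYP-D3(BJ)/def2-SVP in the gas phase. Again as a difference, the barrier, counted from the reactant at its lowest located minimum, falls by 2.9 kcal/mol when enthalpy takes the place of electronic energy at B3LYP-D3(BJ)/def2-SVP in the gas phase.

Free energy comes next, with a barrier that comes to 13.5 kcal/mol above the reactant at its lowest located minimum, in free energy (harmonic, 1 atm) at ωB97M-V/def2-TZVP//B3LYP-D3(BJ)/def2-SVP in the gas phase. Side by side with the electronic value, the barrier, counted from the reactant at its lowest located minimum, moves by 0.1 kcal/mol when free energy (harmonic, 1 atm) takes the place of electronic energy at B3LYP-D3(BJ)/def2-SVP in the gas phase: the two values count as about the same.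

Then the low modes. Their treatment gives a barrier that comes to 12.8 kcal/mol above the reactant at its lowest located minimum, in free energy (low modes after Grimme, 1 atm) at ωB97M-V/def2-TZVP//B3LYP-D3(BJ)/def2-SVP in the gas phase. For this kind, the barrier, counted from the reactant at its lowest located minimum, moves by 0.8 kcal/mol when free energy (low modes after Grimme, 1 atm) takes the place of electronic energy at B3LYP-D3(BJ)/def2-SVP in the gas phase: the two values count as about the same.

Last comes the standard state. The standard state of a free energy for a dissolved species is the reference concentration at which every species is taken to stand when that free energy is quoted. On the molar reference, the harmonic treatment shows a barrier that comes to 13.5 kcal/mol above the reactant at its lowest located minimum, in free energy (harmonic, 1 M) at ωB97M-V/def2-TZVP//B3LYP-D3(BJ)/def2-SVP in the gas phase. The treatment of the low modes shows a barrier that comes to 12.8 kcal/mol above the reactant at its lowest located minimum, in free energy (low modes after Grimme, 1 M) at ωB97M-V/def2-TZVP//B3LYP-D3(BJ)/def2-SVP in the gas phase.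

Now the end of the step. The step has a reaction energy that comes to -27.4 kcal/mol between the minima at the two ends of the path, in electronic energy at ωB97M-V/def2-TZVP//B3LYP-D3(BJ)/def2-SVP in the gas phase. It also has a reaction energy that comes to -21.7 kcal/mol between the minima at the two ends of the path, in electronic energy at B3LYP-D3(BJ)/def2-SVP in the gas phase.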